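What happens to this diazoketone when it loses dinitrogen, how high is the climb, and what does the top of that climb look like?

Let us begin with what the forecaster could see, and what it could not. It could see the structures and the list of bonds that change, along with the level and the medium. It could see no energy and no length from the calculation. The labelled reaction is `CC(C)C[C@H:6](C)[C:9](=O)[CH:1]=[N+:8]=[N-:3]>>CC(C)C[C@H:6](C)[CH:1]=[C:9]=O.[N:8]#[N:3]`.

Read the drawing slowly. C9 carries the carbonyl oxygen. It is joined on one side to C6, a secondary carbon with a methyl and an isobutyl branch, and on the other side to C1, the diazo carbon. C1 holds N8, and N8 holds the terminal N3. In the drawn products C6 sits on C1, C9-C1 has risen to a double bond inside the ketene, and N8 and N3 have left as dinitrogen, with N8-N3 now a triple bond. So C6-C1 forms, while C6-C9 and C1-N8 break.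

What can one reason from that alone? The forecaster reasoned that the migration of C6 and the loss of dinitrogen would run as one event. It expected that a free carbene would be avoided. It expected the new C6-C1 bond to pay back part of the cost of expelling dinitrogen. The forecaster judged the secondary carbon a reasonably good migrator, and it expected this to lower the barrier somewhat. It guessed a value for the barrier on these lines. At the saddle point the migrating carbon should bridge, still closer to its origin than to its destination. The forecaster expected C6-C9 to be lengthened from a normal single bond. It expected the forming C6-C1 bond to be clearly the longer of the two. The bond to nitrogen should be considerably stretched by then. The forecaster concluded that the nitrogen departure and the lagging migration would weigh out, and that the transition state would be central overall.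

Now to the calculation. The optimised saddle point has a single imaginary frequency of 320i cm-1, and the path runs in one stage. Barriers are counted from the reactant at its lowest located minimum; unless something else is named they are given in free energy (low modes after Grimme, 1 M), in the gas phase, at ωB97M-V/def2-TZVP//B3LYP-D3(BJ)/def2-SVP. The climb to this saddle point comes out as a barrier of 28.8 kcal/mol in free energy (low modes after Grimme, 1 M) above the reactant at its lowest located minimum at ωB97M-V/def2-TZVP//B3LYP-D3(BJ)/def2-SVP in the gas phase. The blind forecast of 27.0 kcal/mol for the barrier in free energy (low modes after Grimme, 1 M) above the reactant at its lowest located minimum at ωB97M-V/def2-TZVP//B3LYP-D3(BJ)/def2-SVP in the gas phase lies 1.8 kcal/mol under the calculated value and counts as a hit. Beyond the saddle point lie the ketene and dinitrogen, with a reaction energy of -45.7 kcal/mol in free energy (low modes after Grimme, 1 M) between the separate, relaxed molecules of the two sides at ωB97M-V/def2-TZVP//B3LYP-D3(BJ)/def2-SVP in the gas phase.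

Let us go through the geometry bond by bond. The bond that breaks at C9 opens with C6-C9 at 1.53 Å at the reactant end of the path, and the saddle point has C6-C9 at 1.61 Å at the transition state. The forecast of 1.65 Å for C6-C9 is 0.04 Å longer than the calculated value and counts as a hit. The new bond appears with C6-C1 at 1.52 Å at the product end of the path, and the saddle point has C6-C1 at 2.24 Å at the transition state. The forecast of 2.05 Å for C6-C1 is 0.19 Å shorter than the calculated value. The bond to nitrogen remains: the path opens with C1-N8 at 1.31 Å at the reactant end of the path, and the saddle point holds C1-N8 at 2.09 Å at the transition state.

Lengths are one measure, and bond orders and charges are another. The charges are IAO charges and the bond orders are of Wiberg's kind, in the IAO basis, at B3LYP-D3(BJ)/def2-SVP. In bond orders, the saddle point has C1-N8 with a bond order of 0.27 at the transition state, C6-C9 with a bond order of 0.77 and C6-C1 with a bond order of 0.17. Beside them stand C9-C1 with a bond order of 1.40 and N8-N3 with a bond order of 2.90. The nitrogen bound to C1 shows 0.26 e on N8 at the reactant end of the path and 0.03 e on N8 at the transition state.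

How far has each bond come, then? C1-N8 has covered 80% of the way to its product bond order. C6-C1 has covered 17% of the way to its product bond order, and C6-C9 has covered 19% of the way to its product bond order. On average the three forming and breaking bonds stand at 39% of their change in bond order, with a synchronicity of 0.47 at the transition state. The motion across the saddle point tells its part too: of the stretching of the three forming and breaking bonds in the imaginary mode, C1-N8 makes up 79%. The blind forecast that the transition state would be central does not hold: the saddle point is early.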